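In `CCOC(=O)[C:6]([C:8](C)=[O:7])=[C:3](C)[CH3:2]>>CCOC(=O)/[C:6](=[C:8](\C)[OH:7])[C:3](C)=[CH2:2]`, H2-O7 has to be made and H2-C2 broken. As drawn, from left to right, this step is a [1,5] sigmatropic shift of hydrogen from a methyl group, cis to the carbonyl group, to the oxygen of an enone or enal, giving a dienol. The reactant is an ethyl ester: its carbon C6 bears the ester group and an acetyl group, whose carbonyl carbon is C8 and whose carbonyl oxygen is O7. C6 is joined by a double bond to C3, and C3 carries two methyl groups, one of which is C2, the carbon that holds H2. C8 carries a methyl group of its own. The atoms C2, C3, C6, C8 and O7 form an open chain of five atoms, with H2 passing from one end to the other. Along that chain C2-C3 rises to a double bond, C3-C6 drops to a single bond, C6-C8 rises to a double bond and C8-O7 drops to a single bond. In the product O7 bears the former H2 as a new hydroxyl group on C8, and C2 is a methylene end with two hydrogens. Both barriers are electronic energies in the gas phase, counted from the reactant at its lowest located minimum, on geometries from B3LYP-D3(BJ)/def2-SVP. From M06-2X/def2-TZVP to ωB97M-V/def2-TZVP this step's barrier goes from 26.5 kcal/mol to 27.0 kcal/mol: by +0.5 kcal/mol. In its class the 225 steps computed alike have a median move of +0.5 kcal/mol; eight of ten are found in the span from +0.2 kcal/mol to +0.8 kcal/mol: this step lies inside that span. For a next step of this class computed alike, add the class's median to its barrier at M06-2X/def2-TZVP and allow 0.3 kcal/mol either way for the barrier at ωB97M-V/def2-TZVP: in eight of ten cases or more a counted step stayed within the allowance. This step's own barriers, 26.5 kcal/mol at M06-2X/def2-TZVP and 27.0 kcal/mol at ωB97M-V/def2-TZVP, differ by 0.5 kcal/mol; counting the median in, the sum is 27.0 kcal/mol, the distance 0.0 kcal/mol: within the allowance. This step belongs to the 225 steps counted.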